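`CC[n:6]1[n:5][c:2](-c2ccc([N+](=O)[O-])cc2)[o:9][c:4]1=O`

An ethyl group sits on N6, a para-nitrophenyl group sits on C2, and C4 carries a carbonyl oxygen in `CC[n:6]1[n:5][c:2](-c2ccc([N+](=O)[O-])cc2)[o:9][c:4]1=O`. The ring has five members. N5 stands between N6 and C2 with no substituent of its own, and O9 bridges C2 and C4. The step to walk through is `CC[n:6]1[n:5][c:2](-c2ccc([N+](=O)[O-])cc2)[o:9][c:4]1=O>>CC[N-:6][N+:5]#[C:2]c1ccc([N+](=O)[O-])cc1.O=[C:4]=[O:9]`.

As drawn, from left to right, this step is a loss of carbon dioxide from a 1,3,4-oxadiazol-2(3H)-one to a nitrile imine.

Which bonds have to go? Two bonds break, C2-O9 and N6-C4, and both belong to the ring. Cutting them sets free C4 with O9 and the carbonyl oxygen as `O=[C:4]=[O:9]` and leaves `CC[N-:6][N+:5]#[C:2]c1ccc([N+](=O)[O-])cc1`, where N6 has a negative formal charge and N5 a positive one. C4-O9 rises to a double bond, and C2-N5 rises to a triple bond. The aryl group stays on C2 and the ethyl group stays on N6 throughout.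

How long are the two ring bonds at the saddle point, given where they begin? The path starts with C2-O9 measuring 1.36 Å at the reactant end of the path and N6-C4 measuring 1.38 Å. The saddle point shows 2.45 Å for C2-O9 and 1.68 Å for N6-C4 at the transition state.

Bond orders are Wiberg bond orders in the IAO basis and charges are IAO charges, at B3LYP-D3(BJ)/def2-SVP. How far has each breaking bond travelled by that point? C2-O9 has covered 88% of the way to its product bond order at the transition state, and N6-C4 has covered 49% of the way to its product bond order. The bond order of N6-C4 at the transition state, 0.59, is larger than that of C2-O9, 0.12.

Do the two bonds go in a single sweep, and in what sequence? Along the path N6-C4 lags behind C2-O9, and along the path the bonds change in one stage.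

What of the bonds that remain between the departing atoms and their neighbours? Here the saddle point has a bond order of 2.19 for C2-N5 at the transition state, a bond order of 1.58 for C4-O9 and a bond order of 1.29 for N5-N6.

How does the charge on O9 respond as its bond to C2 opens? The path starts with O9 with a charge of -0.31 e at the reactant end of the path and arrives at O9 with a charge of -0.52 e at the transition state.

Where between reactant and product does the saddle point lie? On average the two breaking bonds stand at 69% of their change in bond order. The transition state is late.

How high is the climb to that point? What follows is electronic energy with zero-point energy at ωB97M-V/def2-TZVP on geometries from B3LYP-D3(BJ)/def2-SVP in the gas phase wherever nothing else is named, with each barrier counted from the reactant at its lowest located minimum. The calculation gives a barrier of 59.3 kcal/mol in electronic energy with zero-point energy above the reactant at its lowest located minimum at ωB97M-V/def2-TZVP//B3LYP-D3(BJ)/def2-SVP in the gas phase.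

Does a surrounding polar medium change the height? Going from the gas phase to a conductor-like polarizable continuum model of acetonitrile at B3LYP-D3(BJ)/def2-SVP, in electronic energy, lowers the barrier, counted from the reactant at its lowest located minimum, by 3.3 kcal/mol.

Where does the step end, once both products stand apart? It closes with a reaction energy in electronic energy with zero-point energy between the separate, relaxed molecules of the two sides at ωB97M-V/def2-TZVP//B3LYP-D3(BJ)/def2-SVP in the gas phase that comes to 50.0 kcal/mol.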